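`CC[CH:5]=[C:2]=O.CCO[CH:9]=[CH2:1]`

Question: when a ketene bearing an ethyl group meets ethyl vinyl ether, which bonds change, between which atoms, and what does each reacting atom bear in the product?

An ethyl group and one hydrogen sit on C5 of the ketene `CC[CH:5]=[C:2]=O`, and C5 is doubly bonded to C2, which carries a doubly bonded oxygen and no other group. An ethoxy group and one hydrogen sit on C9 of the ether `CCO[CH:9]=[CH2:1]`, with the ether oxygen bonded directly to C9, and C9 is doubly bonded to C1, a methylene end with two hydrogens. The reaction as drawn is `CC[CH:5]=[C:2]=O.CCO[CH:9]=[CH2:1]>>CCO[C@@H:9]1[C@H:5](CC)[C:2](=O)[CH2:1]1`. The step drawn here, read from left to right, is a [2+2] cycloaddition of a ketene with an alkene to a cyclobutanone.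

Four carbon atoms react, two from each molecule: C5 and C2 from the ketene, C9 and C1 from the ether. Two new carbon-carbon bonds form. C5-C9 links the ethyl-bearing carbon of the ketene to the ethoxy-bearing carbon of the ether, and C2-C1 links the oxygen-bearing carbon of the ketene to the methylene end. C5-C2 drops to a single bond, and C1-C9 drops to a single bond. No atom is lost, and the carbon-oxygen double bond stands on both sides of the equation.

The new ring in the product is four-membered and all carbon, running through C9, C5, C2 and C1. In it, C2 is a ring ketone carbon, C1 is a ring methylene, and C5 and C9 are neighbouring stereocentres, each with one hydrogen, bearing the ethyl and the ethoxy group respectively.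

In this class two molecules meet at the saddle point; level, geometries and harmonic frequencies: B3LYP-D3(BJ)/def2-SVP, gas phase; both barriers count from the separated molecules. The energy that vibrations keep at absolute zero, the zero-point energy, differs between starting point and saddle point: that difference is added. A correction of +1.3 kcal/mol leads from 13.2 kcal/mol in electronic energy to 14.5 kcal/mol with zero-point energy. Over 86 counted reactions of the class: a median of +1.4 kcal/mol, +0.9 kcal/mol to +1.9 kcal/mol for four in five. For a further reaction of the class: its electronic barrier plus 1.4 kcal/mol, margin 0.5 kcal/mol: enough in at least four of five counted reactions. 13.2 kcal/mol plus 1.4 kcal/mol makes 14.6 kcal/mol; computed: 14.5 kcal/mol; the gap, 0.1 kcal/mol, lies inside the margin.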